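`CC[C:7]#[N+:6][CH2-:5].Fc1ccc([C:4]#[CH:3])cc1`

Both reactions start from the same molecule, `CC[C:7]#[N+:6][CH2-:5]`. C7 carries an ethyl group, N6 stands between C7 and the methylene carbon C5, and the formal charges sit on N6 and C5. Its partner each time brings a carbon-carbon triple bond between C4 and C3, with hydrogen on C3. In both reactions C7-C4 forms and C5-C3 forms, so a ring closes through N6. The two reactions as drawn are `CC[C:7]#[N+:6][CH2-:5].Fc1ccc([C:4]#[CH:3])cc1>>CC[C:7]1=[N:6][CH2:5][CH:3]=[C:4]1c1ccc(F)cc1` and `CC[C:7]#[N+:6][CH2-:5].CC[C:4]#[CH:3]>>CC[C:7]1=[N:6][CH2:5][CH:3]=[C:4]1CC`.

What differs is the group on C4: 4-fluorophenyl in one reaction, ethyl in the other. This group sits directly on an atom that gains a bond. What does the exchange do to the barrier? Does its mark appear in C7-C4 alone, or in C5-C3 as well? Which of the reacting atoms carry a different charge at the transition state, and where does each reaction end?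

What follows is electronic energy at ωB97M-V/def2-TZVP on geometries from B3LYP-D3(BJ)/def2-SVP in the gas phase, with each barrier counted from the separated molecules, wherever nothing else is named. For the barrier itself, the calculation finds that from the ethyl member to the 4-fluorophenyl member the barrier in electronic energy above the separated molecules at ωB97M-V/def2-TZVP//B3LYP-D3(BJ)/def2-SVP in the gas phase goes down by 1.5 kcal/mol, from 8.5 kcal/mol to 7.0 kcal/mol.

Now for the two transition states, taken one bond at a time. Charges are IAO charges and bond orders are Wiberg bond orders in the IAO basis, at B3LYP-D3(BJ)/def2-SVP. The group stands on C4, and the bond to examine now is C7-C4, set beside C5-C3 within each structure. C7-C4 at the transition state of the ethyl member, 2.45 Å, is shorter than C5-C3, 2.51 Å, whereas C7-C4 at the transition state of the 4-fluorophenyl member, 2.48 Å, and C5-C3, 2.49 Å, are about the same. How does C5-C3 compare from one reaction to the other? The two members are about the same in the C5-C3 distance and the charge on C4, all at the transition state. On progress along the path, C5-C3 and C7-C4 are about equally far along at the transition state of the ethyl member, and the transition state is early in both members.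

The charges come next. C7 is the atom that meets C4, and in the optimised structures the charge on C7 at the transition state of the 4-fluorophenyl member, 0.06 e, is more positive than that at the transition state of the ethyl member, 0.03 e. C3 is the atom bonded to C4 in the triple bond, and here the charge on C3 at the transition state of the ethyl member, -0.28 e, is more negative than that at the transition state of the 4-fluorophenyl member, -0.24 e.

Where does each step end? The calculation has it that the reaction energy in electronic energy between the separate, relaxed molecules of the two sides at ωB97M-V/def2-TZVP//B3LYP-D3(BJ)/def2-SVP in the gas phase for the ethyl member, -96.4 kcal/mol, and that for the 4-fluorophenyl member, -95.8 kcal/mol, are about the same. Finally, in the calculation, the barrier in electronic energy above the separated molecules at B3LYP-D3(BJ)/def2-SVP in the gas phase for the 4-fluorophenyl member, 4.2 kcal/mol, is lower than that for the ethyl member, 6.1 kcal/mol.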